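Reading `C=N[C:5](=[CH2:7])[CH:1](O)[C:4](=O)O>>C=N/[C:5]([CH2:7][C:4](=O)O)=[CH:1]\O` from the left, C1 is a saturated carbon carrying one hydrogen, a hydroxyl group and the carboxylic acid group, whose carbon is C4. Beside it stands C5, an alkene carbon that carries the nitrogen of an imine; that nitrogen is double-bonded to a terminal methylene carbon with no label. C7 is the other end of the alkene, a methylene carbon with two hydrogens and no other group. The steps of its class are taken from two public data sets and computed anew: those in which the same pattern of bonds between the same elements forms, breaks and changes in order.

The reactant holds an acid, an alcohol on the carbon beside the acid, and an alkene that carries the imine nitrogen, all in one short chain. C4 starts out bonded to C1, and it also bears the carbonyl oxygen and the hydroxyl group of the acid. Neither of those two oxygens takes part in a bond change. Neither molecule as drawn contains a ring. One bond forms and one breaks: C4-C7 forms, and C1-C4 breaks, so the acid group passes from C1 to C7, the two carbons on either side of C5. In the same step C5-C7 drops to a single bond and C1-C5 rises to a double bond. Every hydrogen stays on its carbon, the hydroxyl group stays on C1, and the imine nitrogen stays on C5. At the saddle point the reacting atoms C1, C4, C5 and C7 form a ring of four atoms. New in the product are the methylene C7, now carrying the acid group, and the enol: C1 now bears its hydrogen and hydroxyl group on a double bond to C5.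

Barriers from the minimum at the reactant end of the path, in electronic energy, in the gas phase, on geometries optimised at B3LYP-D3(BJ)/def2-SVP. At M06-2X/def2-TZVP this step's barrier is 79.1 kcal/mol, at ωB97M-V/def2-TZVP 81.1 kcal/mol: a move by +2.0 kcal/mol. The 808 steps of its class computed alike show +0.4 kcal/mol in the median for that change, eight of ten between -1.1 kcal/mol and +2.2 kcal/mol: this step lies inside that span. A small median move, +0.4 kcal/mol: what counts on a next step of this class computed alike is the allowance, 1.8 kcal/mol around the barrier at M06-2X/def2-TZVP with the median added: it held in eight of ten or more of these steps. For this step too the sum came within the allowance: 79.5 kcal/mol, 1.6 kcal/mol from its barrier at ωB97M-V/def2-TZVP; without the median added the miss is 2.0 kcal/mol; this step is one of the 808 steps counted.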